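Start with the groups around the reacting atoms in `CN(C)[C:7](=[CH2:9])[O:6][CH2:5]/[CH:1]=[CH:2]/OC(F)(F)F`. C7 carries a dimethylamino group, a terminal methylene C9 joined by a double bond, and the oxygen O6. O6 is tied to the methylene C5. C5 is bonded to C1, and C1 is joined to C2 by a double bond. C2 carries a trifluoromethoxy group. So there are two double bonds, linked through O6 and C5, with C9 at one end of the chain and C2 at the other.

The product is `CN(C)[C:7]([CH2:9][C@H:2](OC(F)(F)F)[CH:1]=[CH2:5])=[O:6]`. Reading one drawing against the other gives the changes. C9-C2 forms. O6-C5 breaks. C7-O6 rises to a double bond, and the group at C7 is now a dimethylamide. C9-C7 drops to a single bond. C1-C2 drops to a single bond, and C5-C1 rises to a double bond, which leaves a vinyl group on C2. C2 ends up as a stereocentre that bears the trifluoromethoxy group, the vinyl group and the new link to C9.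

At the saddle point the reacting atoms form a ring of six atoms, in a chair shape. The saddle point and the minima on both sides were optimised at B3LYP-D3(BJ)/def2-SVP in the gas phase; each other level is a single-point energy on those structures.

For someone planning this rearrangement the questions are plain. How high is the barrier? How far does the number differ when the same structures are evaluated at another level? What does the dispersion term contribute? To talk about energies a convention is needed: unless something else is named, an energy here is an electronic energy at B3LYP-D3(BJ)/def2-SVP in the gas phase, and a barrier is counted from the reactant at its lowest located minimum.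

The dispersion term comes up at the start, with basis set and geometries kept: at B3LYP-D3(BJ)/def2-SVP, in electronic energy, the D3(BJ) dispersion term lowers the barrier, counted from the reactant at its lowest located minimum, by 5.1 kcal/mol. Next is the change of basis set under the same functional with its dispersion term: going from B3LYP-D3(BJ)/def2-SVP to B3LYP-D3(BJ)/def2-TZVP//B3LYP-D3(BJ)/def2-SVP, in electronic energy in the gas phase, moves the barrier, counted from the reactant at its lowest located minimum, by 0.8 kcal/mol, which counts as about the same. Then comes the other functional with that second basis set: going from B3LYP-D3(BJ)/def2-SVP to ωB97M-V/def2-TZVP//B3LYP-D3(BJ)/def2-SVP, in electronic energy in the gas phase, raises the barrier, counted from the reactant at its lowest located minimum, by 6.2 kcal/mol.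

Now the barriers themselves, in one row for this one saddle point: keeping the structures of the saddle point and of the minima on both sides as B3LYP-D3(BJ)/def2-SVP gave them, the barrier in electronic energy above the reactant at its lowest located minimum in the gas phase is 19.8 kcal/mol at B3LYP-D3(BJ)/def2-SVP, 24.9 kcal/mol at B3LYP/def2-SVP, 20.5 kcal/mol at B3LYP-D3(BJ)/def2-TZVP and 26.0 kcal/mol at ωB97M-V/def2-TZVP.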